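`CC(=O)Oc1ccc(-[c:6]2[n:3][s:5][c:7](=O)[o:4]2)o1>>CC(=O)Oc1ccc([C:6]#[N+:3][S-:5])o1.O=[C:7]=[O:4]`

`O=[c:7]1[o:4][c:6](-c2ccc(-c3cc(F)cc(F)c3)o2)[n:3][s:5]1>>O=[C:7]=[O:4].Fc1cc(F)cc(-c2ccc([C:6]#[N+:3][S-:5])o2)c1`

The two reactions drawn here belong to one class: read from left to right, each is a loss of carbon dioxide from a 1,3,4-oxathiazol-2-one to a nitrile sulfide.

What stays the same in both reactions is the five-membered ring that reacts and the furan ring bonded to it. In the acetoxy member and the 3,5-difluorophenyl member alike, the reacting ring runs C6, N3, S5, C7, O4 and back to C6. C7 also carries a carbonyl oxygen outside the ring, and C6 carries the furan through one of the furan carbons next to the furan oxygen. The chemistry at the ring is the same too. Two bonds break, C6-O4 and S5-C7, and no bond forms between atoms that were apart. C7-O4 rises to a double bond, and C6-N3 is drawn as a triple bond on the product side. One group is changed, and it sits on the other furan carbon next to the furan oxygen. In the acetoxy member that group is an ester, joined to the furan through its single-bonded oxygen, with a carbonyl and a methyl beyond it. In the 3,5-difluorophenyl member it is a benzene ring joined directly through carbon, with two fluorines. It stands on no atom that gains or loses a bond, and next to none: going through the furan oxygen, three ring atoms lie between C6 and the group. Each reaction gives carbon dioxide, built from C7, O4 and the carbonyl oxygen, and a nitrile sulfide that keeps the furan and its group, with the positive charge on N3 and the negative charge on S5.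

No structure is optimised anew for the other kind of energy: geometries and harmonic frequencies are those of B3LYP-D3(BJ)/def2-SVP; at 1.0 kcal/mol or less a gap counts as too close to call; the zero of both barriers is the reactant at its lowest located minimum; the level B3LYP-D3(BJ)/def2-SVP and the gas phase apply to every barrier here; the free energies are for 298.15 K, each molecule taken as an ideal gas at 1 atm. In electronic energy, the acetoxy member has a barrier of 34.7 kcal/mol and the 3,5-difluorophenyl member one of 35.4 kcal/mol; at 0.7 kcal/mol apart the two are too close to call. For the acetoxy member the barrier in free energy is 29.4 kcal/mol, for the 3,5-difluorophenyl member it is 31.4 kcal/mol; between the two lies a gap of 2.0 kcal/mol, the acetoxy member being the lower. Between electronic energy and free energy the two barriers move by -5.3 kcal/mol (the acetoxy member) and -4.0 kcal/mol (the 3,5-difluorophenyl member); with its sign, as the 3,5-difluorophenyl member's barrier less the acetoxy member's, the gap reads +0.7 kcal/mol and then +2.0 kcal/mol: a move of 1.3 kcal/mol. For the 189 pairs counted in this class, which 157 reactions make up, a gap moves by 0.2 kcal/mol in the median where a barrier moves by 3.3 kcal/mol (sizes alone), and by 0.5 kcal/mol or less in eight pairs of ten; the order that is called in electronic energy, in 73 pairs, stands in free energy in 64, is turned round in none and is too close to call in 9; the count takes in this pair too. If a further pair of this class is in question, take the gap in electronic energy as the estimate of the gap in free energy, usually to within 0.5 kcal/mol; a single barrier is another matter: its median move, 3.3 kcal/mol, is at least twice the gap's, 0.2 kcal/mol; none of these numbers says how accurate the harmonic treatment is. For this pair the gap's move is 1.3 kcal/mol: beyond the 0.5 kcal/mol that covers eight cases of ten; and an order that cannot be called in electronic energy is called in free energy: the lower barrier is the acetoxy member's.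

How often such an estimate holds was counted on some computed cases of the class; for further cases it may hold less often.

The electronic barriers are better taken from ωB97M-V/def2-TZVP, which on the same geometries gives 41.6 kcal/mol for the acetoxy member and 43.9 kcal/mol for the 3,5-difluorophenyl member. By those values the acetoxy member has the lower barrier.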